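Question: for the rearrangement `C[N:8]1C[CH:3]1[O:4][C:5](N)=O>>C[N:8](C[CH:3]=[O:4])[C:5](N)=O`, what does a forecast from the structures alone say about the barrier, the lengths of the changing bonds and the look of the transition state, and what does the calculation give?

The forecaster pictured an acyl shift from oxygen to nitrogen joined to the opening of the three-membered ring. It reasoned that the lone pair of the ring nitrogen would attack the carbonyl carbon of the carbamate as a nucleophile. The forecaster thought that this attack would trigger everything else, so the new bond to nitrogen should be fairly advanced at the saddle point. The carbamate bond from that carbon to oxygen was expected to be stretched but still present there. The forecaster judged that bond making and bond breaking would both stand near the middle of their change, and it guessed a central transition state on that ground. On the barrier the forecaster argued that the product should be favoured, yet it held that this would not make the step easy. It reasoned that four atoms would have to gather into a small cyclic arrangement while three bonds change. It thought that the small ring would constrain the approach of the lone pair. The forecaster assumed further that the amino group on the carbonyl carbon would make that carbon a poorer electrophile, and it expected the barrier to reflect all of this.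

Now the structures as drawn. The reactant is `C[N:8]1C[CH:3]1[O:4][C:5](N)=O`. N8 bears a methyl group and belongs to a three-membered ring with C3 and a methylene carbon. C3 carries O4, and O4 is bonded to C5, the carbonyl carbon that also holds the amino group. The product is `C[N:8](C[CH:3]=[O:4])[C:5](N)=O`. Set side by side, the two drawings show what must change. N8-C5 forms. C5-O4 breaks. N8-C3 breaks, so the three-membered ring is gone in the product. C3-O4 rises to a double bond, which makes C3 an aldehyde carbon. The reacting atoms N8, C3, O4 and C5 form a ring of four atoms at the transition state.

For the geometry of that four-membered ring the calculation gives 1.70 Å for N8-C5 and 1.85 Å for C5-O4 and 1.50 Å for N8-C3 at the transition state. A word on the measures used next: the bond orders are of Wiberg's kind, in the IAO basis and the charges are IAO charges, at B3LYP-D3(BJ)/def2-SVP on the data set's geometries. By these measures the calculation gives an N8-C5 bond order of 0.60 at the transition state and a C5-O4 bond order of 0.41. The ring bond is described by an N8-C3 bond order of 0.83, and the bond that becomes the aldehyde carbonyl by a C3-O4 bond order of 1.14. On how far each bond has come: N8-C5 has made 53% of its change in bond order, and C5-O4 has made 59% of its change in bond order. For the ring bond, N8-C3 has made 18% of its change in bond order. Set against its two neighbours: at the transition state, N8-C3 is less advanced than N8-C5, and at the transition state, C5-O4 is further along than N8-C3. As an average, the three forming and breaking bonds have made 44% of their change in bond order on average at the transition state, and the calculation also gives a synchronicity of 0.71 at the transition state.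

The question of height comes next, and it needs a convention: barriers are counted from the reactant as the data set optimised it on its own; unless something else is named they are given in electronic energy, in the gas phase, at B3LYP-D3/TZVP. The energies are the RGD1 data set's own, at B3LYP-D3/TZVP; the set assigned the saddle point to this reaction with a trained classifier and reports no path followed from it at a DFT level; bond orders and charges are ours, at B3LYP-D3(BJ)/def2-SVP on the data set's geometries. For the forward step the calculation gives a 42.2 kcal/mol barrier in electronic energy at B3LYP-D3/TZVP in the gas phase (above the reactant as the data set optimised it on its own). Between the two sides it gives a reaction energy of -22.5 kcal/mol in electronic energy at B3LYP-D3/TZVP in the gas phase (between the molecules of the two sides, each as the data set optimised it on its own). For the way back it gives a reverse barrier of 64.6 kcal/mol in electronic energy at B3LYP-D3/TZVP in the gas phase (above the product as the data set optimised it on its own).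

The verdicts, item by item. On the height: the blind forecast of 40.0 kcal/mol for the barrier in electronic energy at B3LYP-D3/TZVP in the gas phase (above the reactant as the data set optimised it on its own) came out 2.2 kcal/mol too low. On the forming bond: the blind forecast of 1.80 Å for N8-C5 at the transition state came out 0.10 Å too long, which counts as a hit. On the breaking carbamate bond: the forecast of 1.90 Å for C5-O4 came out 0.05 Å too long, which counts as a hit. On the look of the saddle point: the blind forecast that the transition state would be central holds: this is a central transition state.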